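Which bonds have to be made and broken in `[BH3-:2][NH3+:5].FC(F)C[CH:1]=[O:9]>>[BH2:2][NH2:5].FC(F)C[CH2:1][OH:9]`? Read the labels and the list is short. H5-O9 forms and H2-C1 forms. H5-N5 breaks and B2-H2 breaks. C1-O9 drops to a single bond.

Where do the two hydrogens start? On the left you have ammonia borane, `[BH3-:2][NH3+:5]`, with three hydrogens on boron and three on nitrogen. B2 is drawn with a formal minus charge and N5 with a formal plus charge. H5 is one of the hydrogens on N5, and H2 is one of the hydrogens on B2.

Where do they end? Look at the aldehyde, `[O:9]=[CH:1]CC(F)F`. Its carbonyl carbon is C1 and its carbonyl oxygen is O9. C1 carries one hydrogen and a methylene group, and that methylene group carries the difluoromethyl group. H2 ends on C1, and H5 ends on O9. So each hydrogen crosses from one molecule to the other, the one from boron to carbon and the one from nitrogen to oxygen.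

What is left on each side? You get `[BH2:2][NH2:5]`, with B2 and N5 still bonded to each other, two hydrogens on each, and neither atom drawn with a formal charge. You also get the alcohol `[OH:9][CH2:1]CC(F)F`, with two hydrogens on C1 and with the former H5 on O9 as the hydroxyl hydrogen. No bond of the methylene group or the difluoromethyl group changes. All of this is a single step with a single saddle point.

How high is that saddle point? No structure was relaxed in a solvent: each number there rests on single points at the gas-phase geometries and is set against the gas phase; energies are electronic, at B3LYP-D3(BJ)/def2-SVP, the barrier counted from the complex of the two partners; 0.5 kcal/mol or less counts as about the same. The calculation gives the step a barrier of 9.5 kcal/mol in the gas phase. C1 and O9 belong to one partner, B2 and N5 to the other. For acetonitrile, the conductor-like model raises the barrier by 2.8 kcal/mol; SMD raises it by 4.1 kcal/mol. For toluene, the conductor-like model raises the barrier by 1.5 kcal/mol; SMD raises it by 1.7 kcal/mol. Of the two solvents in the conductor-like model, acetonitrile gives the higher barrier, by 1.3 kcal/mol. The charges are IAO charges. The named atoms are C1 and O9 of the aldehyde, B2 and N5 of ammonia borane, and the hydrogens H5 and H2, and at them H5-O9 forms, H2-C1 forms, H5-N5 breaks, B2-H2 breaks and C1-O9 drops to a single bond. At the transition state the named atoms bear 0.11 e less charge, signs aside, than at the reactant end of the path. Of every 100 steps computed alike whose named atoms bear over 0.10 e less charge, signs aside, at the transition state, acetonitrile in the conductor-like model lowers the barrier in 31, leaves it about the same in 37 and raises it in 32: this step is one of the 32 with the higher barrier; in SMD acetonitrile raises this step's barrier.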